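`CC(=O)c1cccc(-[n:2]2[n:3][n:7][c:5](C)[n:6]2)c1`

I start with what is drawn. The ring has five atoms: N2, N3, N7, C5 and N6. N2 carries a phenyl ring, and that ring bears an acetyl group meta to N2. C5 carries a methyl group. N2 is bonded to N3 and N6. C5 is bonded to N7 and N6. The step as drawn is `CC(=O)c1cccc(-[n:2]2[n:3][n:7][c:5](C)[n:6]2)c1>>CC(=O)c1cccc([N-:2][N+:6]#[C:5]C)c1.[N:3]#[N:7]`. As drawn, from left to right, this step is a loss of dinitrogen from a 2,5-disubstituted tetrazole to a nitrile imine.

Which bonds go? C5-N7 breaks. N2-N3 breaks. N3 and N7 leave as dinitrogen. N2, N6 and C5 remain as a chain. The drawn product has a triple bond between N6 and C5, with a negative formal charge on N2 and a positive one on N6. The aryl group stays on N2. The methyl group stays on C5.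

What should this cost? The forecaster reasoned that the ring's stabilization and its two sigma bonds must be given up. It reasoned that the forming triple bond of dinitrogen would repay only part of that at the saddle point. The forecaster judged the charge-separated dipole to be a high-energy product. It expected dinitrogen to recover a large share of the loss, so the net balance should be uphill but not enormously so. The forecaster expected the acetyl group to spread the negative charge on N2 (mistakenly, since a meta acetyl group is not conjugated with N2 and stabilizes that charge only inductively) and to lower the saddle point and the product slightly. It expected the methyl group on C5 to matter little. The forecaster reasoned that strong heating should be needed to expel dinitrogen.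

Now I need a convention. Energies are given in electronic energy at ωB97M-V/def2-TZVP//B3LYP-D3(BJ)/def2-SVP in the gas phase, unless something else is named, and a barrier is counted from the minimum at the reactant end of the path.

I commit to the bare climb first. The calculation gives a 45.6 kcal/mol barrier in electronic energy above the minimum at the reactant end of the path at ωB97M-V/def2-TZVP//B3LYP-D3(BJ)/def2-SVP in the gas phase. The blind forecast of 42.0 kcal/mol for the barrier in electronic energy above the minimum at the reactant end of the path at ωB97M-V/def2-TZVP//B3LYP-D3(BJ)/def2-SVP in the gas phase was 3.6 kcal/mol too low.

I go one correction further. The saddle point then stands at a 42.1 kcal/mol barrier in electronic energy with zero-point energy above the minimum at the reactant end of the path at ωB97M-V/def2-TZVP//B3LYP-D3(BJ)/def2-SVP in the gas phase.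

The enthalpy of activation is the difference in enthalpy between the saddle point and the reactant minimum, with the thermal energy of motion added to the zero-point energy. Here the step has a 42.7 kcal/mol barrier in enthalpy above the minimum at the reactant end of the path at ωB97M-V/def2-TZVP//B3LYP-D3(BJ)/def2-SVP in the gas phase.

The step also carries a 42.2 kcal/mol barrier in free energy (harmonic, 1 atm) above the minimum at the reactant end of the path at ωB97M-V/def2-TZVP//B3LYP-D3(BJ)/def2-SVP in the gas phase.

Then the low modes. I now have a 41.8 kcal/mol barrier in free energy (low modes after Grimme, 1 atm) above the minimum at the reactant end of the path at ωB97M-V/def2-TZVP//B3LYP-D3(BJ)/def2-SVP in the gas phase.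

The last choice is the standard state. For the harmonic case I have a 42.2 kcal/mol barrier in free energy (harmonic, 1 M) above the minimum at the reactant end of the path at ωB97M-V/def2-TZVP//B3LYP-D3(BJ)/def2-SVP in the gas phase. For the low-mode case I have a 41.8 kcal/mol barrier in free energy (low modes after Grimme, 1 M) above the minimum at the reactant end of the path at ωB97M-V/def2-TZVP//B3LYP-D3(BJ)/def2-SVP in the gas phase.

I go to the other end of the path. The step ends with a reaction energy in electronic energy between the minima at the two ends of the path at ωB97M-V/def2-TZVP//B3LYP-D3(BJ)/def2-SVP in the gas phase that comes to 18.2 kcal/mol. It also has a reaction energy in electronic energy between the minima at the two ends of the path at B3LYP-D3(BJ)/def2-SVP in the gas phase that comes to 16.6 kcal/mol. The blind forecast of 18.0 kcal/mol for the reaction energy in electronic energy between the minima at the two ends of the path at ωB97M-V/def2-TZVP//B3LYP-D3(BJ)/def2-SVP in the gas phase was 0.2 kcal/mol too low, which counts as a hit.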